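What happens when these two molecules meet, what does the transition state look like, and how high is the climb: `C=C[C:9](C(=O)OC)=[N+:2]=[N-:4].c1coc([C:5]#[CH:1])n1>>C=C[C@:9]1(C(=O)OC)[N:2]=[N:4][C:5](c2ncco2)=[CH:1]1`?

On seeing the two structures, the forecaster thought that the ester on C9 should make that carbon electron-poor, which is probably mistaken, since a diazo carbon stays the nucleophilic end of the dipole even beside an ester. Let us read the drawing slowly before following that thought any further. As drawn, from left to right, this step is a 1,3-dipolar cycloaddition of a diazo compound to an alkyne. Partner A is `C=C[C:9](=[N+:2]=[N-:4])C(=O)OC`, which bears N2, N4 and C9, and partner B is `[CH:1]#[C:5]c1ncco1`, which bears C1 and C5. C9 carries three things: the vinyl group, the ester group and N2. N2 stands between C9 and the terminal nitrogen N4. On the other molecule, C5 carries the oxazole ring, and C1 is the alkyne end with its hydrogen. On the product side, C9 is bonded to C1 and N4 is bonded to C5. So two bonds form, C9-C1 and N4-C5, and a ring of five atoms closes through C9, N2, N4, C5 and C1. The vinyl and ester groups both stay on C9. The path treated here is the s-trans one, with the oxygen of the non-reacting carbonyl group on the side of its bond to C9 away from the double bond C9-N2.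

Now back to the forecaster. The forecaster reasoned that partner A would react through its lowest unoccupied orbital with C1. It mistook C1 for the electron-rich end of the triple bond, and it expected the oxazole on C5 to withdraw electrons, which in fact makes C1 the electrophilic end. That supposed polarity match should bring C9-C1 on ahead of N4-C5, so the forecaster expected C9-C1 to be the shorter of the two distances at the transition state. The oxazole could also carry developing radical or anionic character at C5, and that should leave N4-C5 long. The forecaster expected an early transition state, since the ring closure should be strongly exothermic and the forming bonds should still be long. The forecaster judged the height of the barrier from how diazo compounds add to terminal alkynes in general.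

Now let us go through the calculation, one item at a time. Start with the saddle point itself, which has a single imaginary frequency of 449i cm-1. The path has a single stage.

Take the new bonds one by one. The optimised structure has a C9-C1 distance of 2.19 Å at the transition state; the forecast of 2.25 Å for C9-C1 proved 0.06 Å too long, which counts as a hit. For the other new bond, the same structure has an N4-C5 distance of 2.25 Å. The forecast of 2.65 Å for N4-C5 proved 0.40 Å too long. For comparison, the finished ring has a C9-C1 distance of 1.50 Å at the product end of the path and an N4-C5 distance of 1.43 Å.

Distances are one measure, and bonding is another. A word on terms: by bond order is meant the Wiberg bond order in the IAO basis, by charge the IAO charge, at B3LYP-D3(BJ)/def2-SVP. The bond order of C9-C1 at the transition state, 0.32, and that of N4-C5, 0.28, are about the same. Look also at three bonds of the two partners that stand next to the new ones: the saddle point has C9-N2 with a bond order of 1.20 at the transition state, C1-C5 with a bond order of 2.43 and N2-N4 with a bond order of 2.31. As for the progress of the new bonds, C9-C1 stands at 32% of its change in bond order, and N4-C5 stands at 26% of its change in bond order. On average the two forming bonds stand at 29% of their change in bond order. So what does the transition state look like? The blind forecast that the transition state would be early holds: the transition state is early.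

Two more things describe the meeting of the partners. Orbitals come next: the gap from the HOMO of partner A to the LUMO of partner B at B3LYP-D3(BJ)/def2-SVP, 4.8 eV, and the gap from the HOMO of partner B to the LUMO of partner A at B3LYP-D3(BJ)/def2-SVP, 4.7 eV, are about the same. As for charge passing between the molecules, partner A has given up 0.10 e of charge at the transition state, and partner B has taken up 0.10 e of charge at the transition state. By this measure, the forecaster's guess that partner A would react through its lowest unoccupied orbital, and so accept electrons, did not hold.

Now for energy, with one convention to settle: energies are given in electronic energy at PBE0-D3(BJ)/def2-TZVP//B3LYP-D3(BJ)/def2-SVP in the gas phase and a barrier is counted from the separated molecules, unless something else is named. Take the price of distorting the partners: the electronic distortion energy of partner A at B3LYP-D3(BJ)/def2-SVP in the gas phase, 20.1 kcal/mol, is larger than that of partner B, 11.2 kcal/mol. The 20.1 kcal/mol of electronic energy to distort partner A, the 11.2 kcal/mol of electronic energy to distort partner B and the electronic interaction energy of -16.5 kcal/mol between them add up to the barrier of 14.8 kcal/mol in electronic energy above the separated molecules at B3LYP-D3(BJ)/def2-SVP in the gas phase. For the whole step, the calculation gives a reaction energy that comes to -45.6 kcal/mol in electronic energy between the separate, relaxed molecules of the two sides at PBE0-D3(BJ)/def2-TZVP//B3LYP-D3(BJ)/def2-SVP in the gas phase. That leaves the climb you asked about, which is a barrier of 16.2 kcal/mol in electronic energy above the separated molecules at PBE0-D3(BJ)/def2-TZVP//B3LYP-D3(BJ)/def2-SVP in the gas phase. The blind forecast of 13.0 kcal/mol for the barrier in electronic energy above the separated molecules at PBE0-D3(BJ)/def2-TZVP//B3LYP-D3(BJ)/def2-SVP in the gas phase proved 3.2 kcal/mol too low.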